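The reactant `Oc1cc[nH]c1` is a five-membered ring with one nitrogen. With labels it is `Oc1c[nH:5][cH:6][cH:9]1`. N5 carries a hydrogen of its own and is bonded to C6. C6 carries H6 and is bonded on its other side to C9, a ring carbon with one hydrogen. The hydroxyl group sits on the ring carbon beyond C9, one position away from the reacting atoms.

Which bonds must change? In the product `OC1=C[NH2+:5][C-:6]=[CH:9]1` the hydrogen H6 stands on nitrogen. C6-H6 breaks and N5-H6 forms. N5 then holds two hydrogens and a formal positive charge, while C6 keeps no hydrogen and bears a formal negative charge. The atoms N5, C6 and H6 make up a ring of three atoms at the transition state.

What would one expect from the structures alone? The forecaster reasoned that the product should lie high in energy, since the ring's cyclic conjugation would be given up and the separated charges would get weak support from the distant hydroxyl group. It reasoned that a hydrogen bridging two neighbouring atoms should have poor overlap at both ends, so the barrier was expected to exceed the reaction energy. The forecaster concluded that the saddle point should look like the product. The forecaster thought that the hydrogen would have to leave carbon before the nitrogen lone pair could engage it, so C6-H6 should loosen ahead of N5-H6. A direct shift within one molecule was expected to pass over one saddle with no intermediate.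

Two conventions are needed now: energies are given in electronic energy at B3LYP-D3(BJ)/def2-SVP in the gas phase, unless something else is named, and a barrier is counted from the minimum at the reactant end of the path. Further, the charges are IAO charges and the bond orders are of Wiberg's kind, in the IAO basis.

Where does H6 stand when it bridges the two atoms? At this level, 53% into the stretch of the path in which the bonds change, the energy at B3LYP-D3(BJ)/def2-SVP stands at 87.2 kcal/mol; N5-H6 is 1.22 Å long (bond order 0.46), C6-H6 is 1.39 Å long (0.41).

How high is the top of the path? The calculation gives a barrier of 87.4 kcal/mol in electronic energy above the minimum at the reactant end of the path at B3LYP-D3(BJ)/def2-SVP in the gas phase, and beside it a barrier of 84.4 kcal/mol in electronic energy above the minimum at the reactant end of the path at ωB97M-V/def2-TZVP//B3LYP-D3(BJ)/def2-SVP in the gas phase. On the height: the blind forecast of 67.0 kcal/mol for the barrier in electronic energy above the minimum at the reactant end of the path at B3LYP-D3(BJ)/def2-SVP in the gas phase came out 20.4 kcal/mol too low.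

Where on the path does this top lie? By the calculation, the transition state lies at 57% of the stretch of the path in which the bonds change. On the position: the blind forecast that the transition state would be late holds: the saddle point is late.

What remains of the link between H6 and carbon near the product end? At this level, 91% into the stretch of the path in which the bonds change, the energy at B3LYP-D3(BJ)/def2-SVP stands at 79.8 kcal/mol; N5-H6 is 1.05 Å long (bond order 0.79), C6-H6 is 1.75 Å long (0.07).

Do the two bonds to H6 change in a sequence? The calculation finds that C6-H6 reaches half of its change at 48% of the stretch of the path in which the bonds change, and that N5-H6 reaches half of its change at 52% of that stretch. On the sequence: the blind forecast that C6-H6 would change before N5-H6 along the path stays open: the calculation does not settle it.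

Does the path show any pause on its way? On its shape: the forecast that the path would run in one stage holds: along the path the bonds change in one stage.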